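What sits on the reacting atoms of `C=[CH:9]/[N:5]=[C:2](/N)[NH:7]O`? C2 bears three nitrogens: an amino group, N5 through a double bond and N7 through a single bond. N7 bears one hydrogen and a hydroxyl group. N5 bears no hydrogen, and a single bond joins it to C9, the inner carbon of a vinyl group. C9 bears one hydrogen and a double bond to the methylene end.

The reaction as drawn is `C=[CH:9]/[N:5]=[C:2](/N)[NH:7]O>>N[C:2]#[N:5].C=[CH:9][NH:7]O`. What changes in this step is this: a carbon-nitrogen bond forms, two carbon-nitrogen bonds break and a carbon-nitrogen double bond becomes a triple bond; the class of this step holds steps that start from one molecule, taken from a public data set and computed anew, that share one pattern of such changes with it. Of a structure only the changing bonds, and which of them have an atom in common, decide on membership; 9 non-hydrogen atoms is the largest member's size.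

Which bonds change between these atoms? N7-C9 forms, joining the nitrogen of the hydroxyl-bearing group to the vinyl carbon. C9-N5 breaks, and N7-C2 breaks. In the same step, C2-N5 rises to a triple bond.

What shape do the reacting atoms take at the saddle point? N7, C2, N5 and C9 form a ring of four atoms there.

What comes out of the step? One molecule gives two. One is cyanamide, `[N:5]#[C:2]N`, where N5 bears no atom but C2. The other is `C=[CH:9][NH:7]O`, where N7 bears the vinyl group through its new bond to C9.

B3LYP-D3(BJ)/def2-SVP, gas phase, for energies, geometries and harmonic frequencies alike; in this class one molecule passes through the saddle point, and both barriers count from the minimum at the reactant end of the path. A barrier with zero-point energy is the electronic barrier plus the change in the energy that vibrations retain at absolute zero. This step's barrier: 83.4 kcal/mol in electronic energy, 80.8 kcal/mol with zero-point energy; the correction is -2.6 kcal/mol. The class is counted over 36 steps: their median correction is -2.2 kcal/mol, and four in five of them fall between -2.9 kcal/mol and -1.9 kcal/mol; the step told here lies inside that range. With 2.2 kcal/mol taken off, the electronic barrier met the barrier with zero-point energy within 0.7 kcal/mol in at least four of five counted steps; the same serves for a further step of the class. Here: 83.4 kcal/mol less 2.2 kcal/mol leaves 81.2 kcal/mol, against 80.8 kcal/mol computed: 0.4 kcal/mol apart, inside the margin.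

How often such an estimate holds was counted on some computed cases of the class; for further cases it may hold less often.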